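`N#[C:7][CH2:1][NH:6][CH:8]=[O:5]`

Five atoms make up the ring in which the bonds change at the saddle point: C1, N6, C8, O5 and C7. In the reactant `N#[C:7][CH2:1][NH:6][CH:8]=[O:5]` four of them already stand in a chain. The methylene carbon C1 is joined to the nitrogen N6, N6 to the formyl carbon C8, and C8 carries the oxygen O5 by a double bond. C7, the carbon of the cyano group, hangs on C1 at one end of this chain, while O5 stands at the other end. The step moves the cyano group from carbon to oxygen. O5-C7 forms and C1-C7 breaks, which gives `N#[C:7][O+:5]=[CH:8][NH:6][CH2-:1]`. As drawn, the product bears a positive formal charge on O5, now bonded to both C7 and C8, and a negative formal charge on C1, which has kept its two hydrogen atoms and its bond to N6. The reactant as drawn carries no formal charge at all, so the step creates two opposite charges within one molecule.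

Two things are open. How high is the barrier for this transfer of the cyano group, and by how much does the number move when the level of theory changes while the structures stay the same? The saddle point and the minima on both sides were optimised at B3LYP-D3(BJ)/def2-SVP, and every other level enters as a single point on these structures. On the convention for what comes next: unless something else is named, an energy here is an electronic energy at B3LYP-D3(BJ)/def2-SVP in the gas phase, and a barrier is counted from the minimum at the reactant end of the path. For the geometry's own level the calculation gives a barrier of 87.0 kcal/mol in electronic energy above the minimum at the reactant end of the path at B3LYP-D3(BJ)/def2-SVP in the gas phase. The matching energy of the step comes out as a reaction energy of 72.7 kcal/mol in electronic energy between the minima at the two ends of the path at B3LYP-D3(BJ)/def2-SVP in the gas phase.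

The nearest change in name is the same functional with its dispersion term left out. There the calculation gives a barrier of 87.7 kcal/mol in electronic energy above the minimum at the reactant end of the path at B3LYP/def2-SVP//B3LYP-D3(BJ)/def2-SVP in the gas phase. As for the size of this change, at B3LYP-D3(BJ)/def2-SVP, in electronic energy, the D3(BJ) dispersion term moves the barrier, counted from the minimum at the reactant end of the path, by 0.7 kcal/mol, which counts as about the same. Next comes another functional with another basis set, for which the calculation gives a barrier of 92.9 kcal/mol in electronic energy above the minimum at the reactant end of the path at ωB97M-V/def2-TZVP//B3LYP-D3(BJ)/def2-SVP in the gas phase, with a reaction energy of 78.3 kcal/mol in electronic energy between the minima at the two ends of the path at ωB97M-V/def2-TZVP//B3LYP-D3(BJ)/def2-SVP in the gas phase. Set against the geometry's own level, going from B3LYP-D3(BJ)/def2-SVP to ωB97M-V/def2-TZVP//B3LYP-D3(BJ)/def2-SVP, in electronic energy in the gas phase, raises the barrier, counted from the minimum at the reactant end of the path, by 6.0 kcal/mol.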